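Student: Which bonds have to be made and broken in `C[C:9]([CH3:1])=[CH:4][N-:7][N+:6]#[C:5]c1ccc(C#N)cc1>>C[C:9](=[CH2:1])/[CH:4]=[N:7]\[N:6]=[CH:5]\c1ccc(C#N)cc1`?

Tutor: The bond to make is H1-C5, and the bond to break is H1-C1. As drawn, from left to right, this step is a [1,6] shift of hydrogen from a methyl group, cis to the dipole on the far carbon of the vinyl group, to the nitrile carbon of an N-vinyl nitrile imine, giving an azine. This shift is one of two rival steps of this nitrile imine, and this calculation does not show it to beat the other, ring closure to a 4H-pyrazole.

The reactant, `C[C:9]([CH3:1])=[CH:4][N-:7][N+:6]#[C:5]c1ccc(C#N)cc1`, is one neutral molecule with formal charges on neighbouring atoms: N7 carries the minus charge and N6 the plus charge. N6 is joined to C5 by a triple bond, and C5 carries a benzene ring with a cyano group at the para position. At the other end of the chain, C1 is a methyl carbon on C9, and C9 is joined to C4 by a double bond. H1 is one of the three hydrogens of that methyl group.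

The product, `[CH2:1]=[C:9](C)/[CH:4]=[N:7]\[N:6]=[CH:5]\c1ccc(C#N)cc1`, is a neutral azine with no formal charges. The former H1 now stands on C5, which bears no hydrogen in the reactant, and C1 has become a methylene end with two hydrogens left. Between those two carbons the drawing changes bond by bond: C1-C9 rises to a double bond, C9-C4 drops to a single bond, C4-N7 rises to a double bond, and N6-C5, triple in the reactant, is double in the product.

A reaction energy here is the product side's energy less the reactant side's, taken between the reactant and the product, each at its lowest located minimum; energies, geometries and harmonic frequencies alike come from B3LYP-D3(BJ)/def2-SVP, gas phase; the class is one in which one molecule becomes another. A correction of +1.0 kcal/mol leads from this step's reaction energy of -19.7 kcal/mol in electronic energy to -18.7 kcal/mol with zero-point energy. Zero-point energy is what vibrations hold even at absolute zero, and the correction is its change from the reactant side to the product side; the number of molecules stays the same, so no free motion is traded for vibration: the correction comes from vibrations that have grown stiffer or softer. Class aside, over 17,607 computed steps in which one molecule becomes another, none larger than 26 non-hydrogen atoms, the corrections have their median at 0.0 kcal/mol; -0.9 kcal/mol to +1.9 kcal/mol holds four in five; a step of an unknown class can go by the rule by the count of molecules: its electronic reaction energy alone, with a margin of 1.9 kcal/mol. Counting this class alone, 99 steps give a median correction of +0.7 kcal/mol, four in five between +0.3 kcal/mol and +1.0 kcal/mol; this step's own correction lies at the upper end of that range. To estimate the reaction energy with zero-point energy of a further step of this class, add 0.7 kcal/mol to its electronic reaction energy and allow a margin of 0.4 kcal/mol (how far that range reaches from its median: at least four in five of the counted steps stay within that margin); both margins are on the correction between the two kinds of energy, neither on the level's own error; 0.4 kcal/mol on a median correction of 0.7 kcal/mol: more than half: what the class adds for a further step is the direction of the correction more than a number. Worked on this step, the rule by the count of molecules keeps -19.7 kcal/mol; the calculation has -18.7 kcal/mol; the two lie 1.0 kcal/mol apart, inside the count's margin of 1.9 kcal/mol. With the class's median instead, -19.7 kcal/mol plus 0.7 kcal/mol makes -19.0 kcal/mol, 0.3 kcal/mol away from the computed -18.7 kcal/mol, inside the class's margin of 0.4 kcal/mol; of the two the class's rule lands nearer. This step's electronic reaction energy is better taken from ωB97M-V/def2-TZVP, which on the same geometries gives -27.0 kcal/mol.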